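With `C[N:1](N)/[N:6]=[C:5](/N)[C:2](=O)O>>C[N:1](N)[C:2](=O)O.N[C:5]#[N:6]` on the board, the forecaster thought of a fragmentation through a ring of four atoms. Let us read the drawing slowly. In `C[N:1](N)/[N:6]=[C:5](/N)[C:2](=O)O` the carboxyl carbon C2 is bonded to C5, C5 also carries an amino group and a double bond to N6, and N6 is bonded to N1, which bears a methyl group and an amino group. On the right we find two molecules: `C[N:1](N)[C:2](=O)O`, where C2 is bonded to N1, and `[N:6]#[C:5]N`, which holds C5 and N6. So the N1-C2 bond forms, the C2-C5 and N1-N6 bonds break, and C5-N6 rises to a triple bond. We count one bond made and two broken, all among the four atoms N1, C2, C5 and N6.

The forecaster judged that a four-center array would be electronically unfavourable for a simple migration. The forecaster expected several aids to moderate that cost. N1 should reach C2 with its lone pair. The carboxyl group should make C2 electrophilic and should take up negative character through its carbonyl oxygen. The amino group on C5 should stabilise the nascent nitrile. The new triple bond should pull the whole step downhill. The forecaster concluded that these aids would temper the cost of the array and still leave a barrier to climb.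

The forecaster expected N1-C2 and C2-C5 to stand at intermediate and similar lengths at the transition state. It reasoned that C2-C5 would be somewhat more stretched than N1-C2 would be short of its final value. The forecaster reasoned that the pull of the triple bond would draw the transition state toward the reactant side, and that the need to assemble the ring and break two bonds would keep it near the middle. The forecaster concluded that the transition state would be central.

We turn now to the calculation and take these questions one at a time. Energies are given in electronic energy at M06-2X/def2-TZVP//B3LYP-D3(BJ)/def2-SVP in the gas phase, unless something else is named, and a barrier is counted from the minimum at the reactant end of the path. How high is the climb? The calculation gives a barrier of 61.3 kcal/mol in electronic energy above the minimum at the reactant end of the path at M06-2X/def2-TZVP//B3LYP-D3(BJ)/def2-SVP in the gas phase. The blind forecast of 42.0 kcal/mol for the barrier in electronic energy above the minimum at the reactant end of the path at M06-2X/def2-TZVP//B3LYP-D3(BJ)/def2-SVP in the gas phase lies 19.3 kcal/mol under the calculated value. The step as a whole comes with a reaction energy in electronic energy between the minima at the two ends of the path at M06-2X/def2-TZVP//B3LYP-D3(BJ)/def2-SVP in the gas phase that comes to -27.7 kcal/mol.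

Now the ring itself. We begin with the carbon-carbon bond that breaks. The optimised structures have a C2-C5 distance of 1.52 Å at the reactant end of the path and a C2-C5 distance of 1.76 Å at the transition state. The forecast of 2.00 Å for C2-C5 is 0.24 Å longer than the calculated value. The new bond N1-C2 comes next. Along the path we read an N1-C2 distance of 1.36 Å at the product end of the path and an N1-C2 distance of 1.56 Å at the transition state. The forecast of 1.95 Å for N1-C2 is 0.39 Å longer than the calculated value. That leaves the other bond that breaks. For N1-N6 the geometry has an N1-N6 distance of 1.45 Å at the reactant end of the path and an N1-N6 distance of 2.22 Å at the transition state.

For the electrons we want two further quantities. Bond orders are Wiberg bond orders in the IAO basis and charges are IAO charges, at B3LYP-D3(BJ)/def2-SVP. The saddle point has an N1-C2 bond order of 0.80 at the transition state and a C2-C5 bond order of 0.54. Beside them stand an N1-N6 bond order of 0.34 and a C5-N6 bond order of 2.04. The bond order of C2-C5 at the transition state, 0.54, is larger than that of N1-N6, 0.34. The two atoms bound for the small product deserve a look as well. C5 carries a charge of 0.23 e on C5 at the reactant end of the path and a charge of 0.17 e on C5 at the transition state. N6 carries a charge of -0.32 e on N6 at the reactant end of the path and a charge of -0.27 e on N6 at the transition state.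

How far has each bond come? N1-C2 has covered 65% of the way to its product bond order, and N1-N6 has covered 65% of the way to its product bond order. C2-C5 has covered 41% of the way to its product bond order. Set beside that figure, N1-N6 is further along than C2-C5 at the transition state. On average the three forming and breaking bonds stand at 57% of their change in bond order at the transition state, and the calculation reports a synchronicity of 0.86 at the transition state. As for the profile, the path runs in one stage. That brings us to the look of the saddle point. The blind forecast that the transition state would be central holds: the saddle point is central.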